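`O=[N+]([O-])/[CH:9]=[CH:5]/[CH:6]=[CH2:7].CO/[CH:2]=[CH:8]/C#N`

Look at the ring of atoms in which the bonds change: C2, C8, C7, C6, C5 and C9, six atoms that make up the ring of the reacting atoms at the saddle point, in the exo arrangement. Where do they come from? Four of them belong to `O=[N+]([O-])/[CH:9]=[CH:5]/[CH:6]=[CH2:7]`, a chain that carries a nitro group on C9 and ends in the methylene carbon C7. The other two belong to `CO/[CH:2]=[CH:8]/C#N`, where C2 bears the methoxy group and C8 bears the cyano group.

Now read the change off the drawn structures. C7-C8 forms, and C9-C2 forms. C7-C6 drops to a single bond, C5-C9 drops to a single bond, and C8-C2 drops to a single bond. C6-C5 rises to a double bond. What you get is `CO[C@@H:2]1[C@H:9]([N+](=O)[O-])[CH:5]=[CH:6][CH2:7][C@H:8]1C#N`, a cyclohexene in which the nitro, methoxy and cyano groups stand on three neighbouring carbons.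

The structures tell you which bonds change; they are silent on the height of the climb. How high is the saddle point above the two molecules, and how does that number depend on the level you name with it? You need a convention to start with: barriers are counted from the separated molecules; unless something else is named they are given in electronic energy, in the gas phase, at B3LYP-D3(BJ)/def2-SVP. The saddle point and the minima on both sides were optimised at that level, and every other level is a single point on those structures.

At the geometry's own level you find a barrier in electronic energy above the separated molecules at B3LYP-D3(BJ)/def2-SVP in the gas phase that comes to 13.5 kcal/mol. The way to the product comes with a reaction energy of -37.1 kcal/mol in electronic energy between the separate, relaxed molecules of the two sides at B3LYP-D3(BJ)/def2-SVP in the gas phase.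

Which level comes next by name? Take the one that shares its first letters with the geometry's own, and the calculation yields a barrier in electronic energy above the separated molecules at B3LYP/6-31G(d)//B3LYP-D3(BJ)/def2-SVP in the gas phase that comes to 24.6 kcal/mol. As for the shift, going from B3LYP-D3(BJ)/def2-SVP to B3LYP/6-31G(d)//B3LYP-D3(BJ)/def2-SVP, in electronic energy in the gas phase, raises the barrier, counted from the separated molecules, by 11.0 kcal/mol. The reaction energy there is a reaction energy of -26.6 kcal/mol in electronic energy between the separate, relaxed molecules of the two sides at B3LYP/6-31G(d)//B3LYP-D3(BJ)/def2-SVP in the gas phase.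

Turn to another name. Here the computed result is a barrier in electronic energy above the separated molecules at M06-2X/def2-TZVP//B3LYP-D3(BJ)/def2-SVP in the gas phase that comes to 19.7 kcal/mol, and going from B3LYP-D3(BJ)/def2-SVP to M06-2X/def2-TZVP//B3LYP-D3(BJ)/def2-SVP, in electronic energy in the gas phase, raises the barrier, counted from the separated molecules, by 6.2 kcal/mol.

Two levels remain, alike in the first part of their names. For one of them you read a barrier in electronic energy above the separated molecules at ωB97X-D/6-311+G(d,p)//B3LYP-D3(BJ)/def2-SVP in the gas phase that comes to 19.9 kcal/mol. Against the starting level, going from B3LYP-D3(BJ)/def2-SVP to ωB97X-D/6-311+G(d,p)//B3LYP-D3(BJ)/def2-SVP, in electronic energy in the gas phase, raises the barrier, counted from the separated molecules, by 6.4 kcal/mol. For the other, going from B3LYP-D3(BJ)/def2-SVP to ωB97X-D/def2-TZVP//B3LYP-D3(BJ)/def2-SVP, in electronic energy in the gas phase, raises the barrier, counted from the separated molecules, by 8.4 kcal/mol.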